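`CC(=O)/[CH:4]=[N+:6](/C)[O-:5].C[Se][CH:3]=[CH2:2]>>C[Se][C@@H:3]1[O:5][N:6](C)[C@H:4](C(C)=O)[CH2:2]1`

`CC(=O)/[CH:4]=[N+:6](/C)[O-:5].N#CC[CH:3]=[CH2:2]>>CC(=O)[C@@H:4]1[N:6](C)[O:5][C@H:3](CC#N)[CH2:2]1`

One class holds both reactions shown: taken from left to right as drawn, either one is a 1,3-dipolar cycloaddition of a nitrone to an alkene.

Both reactions start from one and the same nitrone: N6 carries a methyl group, the positive formal charge and O5, which holds the negative formal charge, and C4, doubly bonded to N6, carries an acetyl group. On the left-hand side of the methylseleno member, the other molecule is an alkene with C2 as its methylene end and the methylseleno group on C3. On the left-hand side of the cyanomethyl member, the alkene has the cyanomethyl group on C3. The right-hand side of each reaction is a single uncharged molecule, a five-membered ring of C2, C3, O5, N6 and C4. Two bonds form, C4-C2 and O5-C3. C4-N6 drops to a single bond, and C2-C3 drops to a single bond. The one group changed between the members sits on C3, an atom whose bonds change, on both sides of each reaction. In the methylseleno member, selenium is bonded directly to C3, with the methyl group beyond it. In the cyanomethyl member, a methylene carbon is bonded directly to C3, with the cyano group beyond it. In each ring, C3 lies between O5 and C2.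

The same structures, those optimised at B3LYP-D3(BJ)/def2-SVP, are used at both levels; what is compared throughout is the electronic reaction energy in the gas phase; for both members the reaction energy is taken between the separate, relaxed molecules of the two sides, right-hand side less left-hand side; a difference of 1.0 kcal/mol or less is too close to call; above that, the lower reaction energy is the more negative or less positive one.

Taken at B3LYP-D3(BJ)/def2-SVP, the reaction energy is -28.5 kcal/mol in the methylseleno member's case and -30.8 kcal/mol in the cyanomethyl member's; the two differ by 2.3 kcal/mol, with the cyanomethyl member the lower.

At ωB97M-V/def2-TZVP the methylseleno member shows a reaction energy of -33.2 kcal/mol, the cyanomethyl member one of -36.3 kcal/mol: the cyanomethyl member is lower in reaction energy by 3.1 kcal/mol.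

Subtracting the methylseleno member's reaction energy from the cyanomethyl member's gives the energy of a formal exchange: the cyanomethyl member's reaction forwards, the methylseleno member's backwards.

Between B3LYP-D3(BJ)/def2-SVP and ωB97M-V/def2-TZVP the shifts in reaction energy are -4.7 kcal/mol for the methylseleno member, -5.5 kcal/mol for the cyanomethyl member: the difference goes from -2.3 kcal/mol to -3.1 kcal/mol, a change of 0.8 kcal/mol.

From 342 reactions of this class 278 pairs were formed and counted: a pair's difference changes by a median of 0.8 kcal/mol, against 3.6 kcal/mol for a reaction energy alone, both as sizes; in eight pairs out of ten the change is 1.7 kcal/mol or less; 191 pairs can be ranked at B3LYP-D3(BJ)/def2-SVP, and at ωB97M-V/def2-TZVP the ranking is unchanged in 161, reversed in 1 and lost, as too close, in 29; this pair is part of that count.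

Given a further pair from this class, the difference at B3LYP-D3(BJ)/def2-SVP serves as the estimate at ωB97M-V/def2-TZVP, to within 1.7 kcal/mol eight times out of ten; of the 191 ranked pairs the ranking survives in 161; the 0.8 kcal/mol of a difference compares with 3.6 kcal/mol for a reaction energy on its own: at least double; whether either level is right in itself, these counts do not say.

Carried over unchanged, this pair's difference would be off by 0.8 kcal/mol, within the 1.7 kcal/mol allowed; the ranking is the same both times: the cyanomethyl member lies lower at B3LYP-D3(BJ)/def2-SVP and at ωB97M-V/def2-TZVP.

How often such an estimate holds was counted on some computed cases of the class; for further cases it may hold less often.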